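`COC(=O)CC1(C)C[C:6](=[O+:8][O-:2])C1`

The reactant is built on a four-membered carbon ring. One ring carbon, C6, carries the two oxygens that take part in the step: O8 is bonded to C6, and O2 stands at the end of the chain, bonded to O8. The ring carbon opposite C6 bears a methyl group and a methylene that leads on to the methyl ester group. The step as drawn, with labels on the reacting atoms, is `COC(=O)CC1(C)C[C:6](=[O+:8][O-:2])C1>>COC(=O)CC1(C)C[C:6]2(C1)[O:8][O:2]2`. The step drawn here, read from left to right, is a closure of a carbonyl oxide to a dioxirane. On the left, C6 and O8 share a double bond, O8 carries a formal positive charge and O2 a formal negative charge. C6 carries no hydrogen on either side. On the right, C6-O2 is a new bond, and it closes the ring of the product. C6-O8 drops to a single bond. The drawing shows no bond that breaks, and O8 and O2 carry no formal charge in the product. The product is a spiro compound: a three-membered ring of one carbon and two oxygens shares its carbon with the four-membered carbon ring. The shared atom is C6. Each side holds one molecule, and the two are isomers. Everything here is at B3LYP-D3(BJ)/def2-SVP in the gas phase, the geometries and harmonic frequencies too; the two reaction energies told here are taken between the reactant and the product, each at its lowest located minimum, as the product side's energy less the reactant side's; the class is one in which one molecule becomes another. This step has an electronic reaction energy of -19.6 kcal/mol; with zero-point energy it stands at -19.3 kcal/mol: a correction of +0.3 kcal/mol. Zero-point energy is what vibrations hold even at absolute zero, and the correction is its change from the reactant side to the product side; no molecule is gained or lost here, so the correction reflects stiffer or softer vibrations, not more or fewer of them. Across all classes, over 17,607 computed steps in which one molecule becomes another (none larger than 26 non-hydrogen atoms), 0.0 kcal/mol is the median correction, and from -0.9 kcal/mol to +1.9 kcal/mol lie four in five; where no class is known, the rule by the count of molecules adds nothing to the electronic reaction energy; keep a margin of 1.9 kcal/mol. Among 32 counted steps of this class the median correction is +0.6 kcal/mol; +0.3 kcal/mol to +0.8 kcal/mol holds four in five; this step's own correction lies at the lower end of that range. The class's own rule puts the reaction energy with zero-point energy of a further step of the class at its electronic reaction energy plus 0.6 kcal/mol, margin 0.3 kcal/mol, and at least four in five of the counted corrections lie that near the median; a margin here is on the correction alone, not on the reaction energy's own accuracy. This step by the count of molecules: -19.6 kcal/mol unchanged, against -19.3 kcal/mol from the calculation, a gap of 0.3 kcal/mol, inside the count's margin of 1.9 kcal/mol. The class's rule, worked likewise: -19.6 kcal/mol plus 0.6 kcal/mol gives -19.0 kcal/mol, and that lies 0.3 kcal/mol from the computed -19.3 kcal/mol, inside the class's margin of 0.3 kcal/mol; of the two rules neither lands nearer.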